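`C[N:3]([C:4](c1ccc(Br)cc1)=[O:1])[SiH:8](C)C`

What happens to the bonds of this silyl amide when the silyl group changes place, and what barrier does the step have?

Nitrogen N3 carries three groups in the reaction as drawn, `C[N:3]([C:4](c1ccc(Br)cc1)=[O:1])[SiH:8](C)C>>C/[N:3]=[C:4](\c1ccc(Br)cc1)[O:1][SiH:8](C)C`: a methyl group, a dimethylsilyl group attached through Si8, and the carbonyl carbon C4. Next to N3, C4 bears the carbonyl oxygen O1 and a benzene ring with a bromine atom para to C4. Si8 bears two methyl groups and one hydrogen atom. The molecule on the left is a tertiary amide whose nitrogen carries silicon, and its oxygen O1 is bonded to C4 alone.

The step drawn here, read from left to right, is a 1,3-shift of a silyl group from nitrogen to oxygen.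

Let us take the bonds one at a time. Four bonds change, and they lie among the four atoms Si8, N3, C4 and O1. Si8-O1 forms as a new bond. Si8-N3 breaks. N3-C4 rises to a double bond. C4-O1 drops to a single bond. The two bonds that change order share C4, and the bond that forms and the bond that breaks share Si8. The groups around these atoms stay in place: Si8 keeps its two methyl groups and its hydrogen atom, N3 keeps its methyl group, and C4 keeps the benzene ring with its bromine atom. Both molecules are neutral, and neither drawing has a formal charge on any atom. What is new in the product, a silyl imidate, is the double bond at N3 and the oxygen O1 bridging C4 and Si8.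

Both barriers are electronic energies in the gas phase, counted from the reactant at its lowest located minimum, on geometries from B3LYP-D3(BJ)/def2-SVP. This step's barrier is 13.4 kcal/mol at B3LYP/def2-SVP and 14.2 kcal/mol at B3LYP-D3(BJ)/def2-SVP: it moves by +0.8 kcal/mol. In its class, 92 steps computed alike, the same change comes to +1.0 kcal/mol in the median and to between +0.5 kcal/mol and +1.4 kcal/mol in eight of ten: this step lies inside that span. What to allow for on a next step of this class computed alike: 0.5 kcal/mol around the barrier at B3LYP/def2-SVP with the class's median added, as in eight of ten or more of these steps. For this step the sum is 14.4 kcal/mol and the barrier at B3LYP-D3(BJ)/def2-SVP 14.2 kcal/mol: 0.2 kcal/mol apart, within the allowance; with nothing added the two barriers lie 0.8 kcal/mol apart; this step is itself among the 92 steps counted.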